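Look at the two reactants as drawn, `C[NH:9][CH:3]=[C:6]=N` and `[CH2:5]=[CH2:7]`. What sits on the reacting atoms? C3 carries one hydrogen and the methylamino nitrogen N9, and it is doubly bonded to C6, which in turn is doubly bonded to the terminal imine nitrogen. N9 bears a methyl group and one hydrogen. The partner is plain ethene, two methylene ends, C5 and C7, with nothing else on them.

Now look at the product, `[H]/N=[C:6](/[CH:3]1[CH2:5][CH2:7]1)[NH:9]C`. What has to happen? C3-C5 forms and C3-C7 forms, so C3 ends up in a three-membered carbon ring with the two former ethene carbons. The nitrogen changes its place: C3-N9 breaks and N9-C6 forms. C3-C6 drops to a single bond, and C7-C5 drops to a single bond. You are left with a cyclopropyl group on an amidine carbon.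

All of this is written as one step, and its saddle point and the minima on both sides were optimised at B3LYP-D3(BJ)/def2-SVP. How high is the barrier there? What do the other levels give on the same structures? Before any energy, you need the convention: what follows is electronic energy at B3LYP-D3(BJ)/def2-SVP in the gas phase wherever nothing else is named, with each barrier counted from the separated molecules.

With the geometry's own level you get a barrier of 46.9 kcal/mol in electronic energy above the separated molecules at B3LYP-D3(BJ)/def2-SVP in the gas phase. Leave the dispersion term out and the result is a barrier of 51.5 kcal/mol in electronic energy above the separated molecules at B3LYP/def2-SVP//B3LYP-D3(BJ)/def2-SVP in the gas phase. The third level, taken as a single point, yields a barrier of 49.6 kcal/mol in electronic energy above the separated molecules at M06-2X/def2-TZVP//B3LYP-D3(BJ)/def2-SVP in the gas phase.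

What does the dispersion term do here? You can read it directly: at B3LYP-D3(BJ)/def2-SVP, in electronic energy, the D3(BJ) dispersion term lowers the barrier, counted from the separated molecules, by 4.6 kcal/mol. And the shift against the geometry's own level? Here going from B3LYP-D3(BJ)/def2-SVP to M06-2X/def2-TZVP//B3LYP-D3(BJ)/def2-SVP, in electronic energy in the gas phase, raises the barrier, counted from the separated molecules, by 2.8 kcal/mol.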